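`Cl[c:6]1o[cH:7][cH:8][cH:9]1.N#Cc1cccc([CH:2]=[O:3])c1`

Student: If the ethyl group on the furan ring is swapped for chlorine, what happens to its reaction with the aldehyde?

Tutor: Let's make that pointed: what does one group on C6 do to the barrier and to the transition state? Begin with the drawings. The chloro member is `Cl[c:6]1o[cH:7][cH:8][cH:9]1.N#Cc1cccc([CH:2]=[O:3])c1>>N#Cc1cccc([C@H:2]2[C@H:7]3O[C@:6](Cl)([CH:9]=[CH:8]3)[O:3]2)c1`, and the ethyl member is `CC[c:6]1o[cH:7][cH:8][cH:9]1.N#Cc1cccc([CH:2]=[O:3])c1>>CC[C@:6]12O[C@H:7]([CH:8]=[CH:9]1)[C@@H:2](c1cccc(C#N)c1)[O:3]2`. The aldehyde partner in both is `N#Cc1cccc(C=O)c1`. The furans are `Cl[c:6]1[cH:9][cH:8][cH:7]o1` and `CC[c:6]1[cH:9][cH:8][cH:7]o1`, and they differ only in the group on C6.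

Now read off what must happen. Two bonds form: C7-C2 joins a ring carbon to the aldehyde carbon, and C6-O3 joins the other ring carbon beside the ring oxygen to the aldehyde oxygen. Meanwhile C2-O3 drops to a single bond, C7-C8 drops to a single bond, C9-C6 drops to a single bond, and C8-C9 rises to a double bond. C6 gains a bond, so the varied group sits directly on a reacting atom. C7, at the other end of the furan, carries a hydrogen in both members.

That leaves several open questions. How high is each barrier? Does the bond at C6 look different at the transition state? Does the new carbon-carbon bond? Where does each reaction end?

Here the level is ωB97M-V/def2-TZVP//B3LYP-D3(BJ)/def2-SVP in the gas phase, energies are told in electronic energy and a barrier is measured from the separated molecules, save where something else is named. For the one swap in the structure, the calculation has this result: going from the ethyl member to the chloro member raises the barrier in electronic energy above the separated molecules at ωB97M-V/def2-TZVP//B3LYP-D3(BJ)/def2-SVP in the gas phase by 2.4 kcal/mol, from 20.5 kcal/mol to 22.9 kcal/mol.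

Now the transition states. In both members the reacting atoms form a ring of six atoms, and the shape is exo. The bond orders are of Wiberg's kind, in the IAO basis, at B3LYP-D3(BJ)/def2-SVP.

Start at the atom carrying the group: how long is C6-O3 in each member, and how far has it come? Then ask the same of C7-C2, and ask how evenly the pair changes. Setting the optimised structures side by side, the two members are about the same in the C7-C2 distance, the C6-O3 distance, the mean share of their change in bond order that the two forming bonds have made and the synchronicity, all at the transition state. Within one member the two new bonds can also be set against each other, and here C7-C2 is further along than C6-O3 at the transition state of the ethyl member.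

Where on the path does the saddle point sit? In the calculation, the transition state is central in both members.

And where does each reaction end? Comparing the two sides of each reaction, the reaction energy in electronic energy between the separate, relaxed molecules of the two sides at ωB97M-V/def2-TZVP//B3LYP-D3(BJ)/def2-SVP in the gas phase for the ethyl member, 0.1 kcal/mol, and that for the chloro member, 0.3 kcal/mol, are about the same.

One further look, at the level of the geometries themselves, gives the barriers again: the barrier in electronic energy above the separated molecules at B3LYP-D3(BJ)/def2-SVP in the gas phase for the chloro member, 22.3 kcal/mol, is higher than that for the ethyl member, 20.3 kcal/mol.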